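What is the barrier of the step `C/[N:8]=[C:7](\C(F)(F)F)[O:3][c:5]1ccc(F)cc1>>C[N:8]([C:7](C(F)(F)F)=[O:3])[c:5]1ccc(F)cc1`, and how far does its value depend on where the count starts and on the level of theory?

C7 carries a trifluoromethyl group, is doubly bound to N8 and singly bound to O3. N8 carries a methyl group, and O3 is bound through C5 to a ring with a fluorine para to C5. As drawn, C5-O3 breaks and C5-N8 forms, so the ring moves from O3 to N8; O3-C7 rises to a double bond and C7-N8 drops to a single bond.

As drawn, from left to right, this step is a Chapman rearrangement.

The forecaster pictured a constrained transition state with N8, C7, O3 and C5 all bound at once. It reasoned that C5 would become tetrahedral and that this would disturb the ring. It reasoned that the trifluoromethyl group would raise the barrier slightly by weakening N8 as a nucleophile. The para fluorine should lower it somewhat by easing the anionic character in the ring. The forecaster expected the two effects to roughly offset.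

The product should lie below the reactant. It reasoned that a carbonyl attached to nitrogen would be considerably more stable than the arrangement in the reactant. The forecaster judged the swap of the aryl-oxygen single bond for the aryl-nitrogen single bond to be roughly neutral. The driving force should come from exchanging the carbon-nitrogen double bond and the carbon-oxygen single bond for a carbon-oxygen double bond and a carbon-nitrogen single bond. The forecaster thought the trifluoromethyl group would favour the carbonyl form further.

For the energies that come next, the level is ωB97M-V/def2-TZVP//B3LYP-D3(BJ)/def2-SVP in the gas phase, the energies are given in electronic energy and a barrier is counted from the reactant at its lowest located minimum, unless something else is named.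

The climb to the saddle point comes out as a 44.9 kcal/mol barrier in electronic energy above the reactant at its lowest located minimum at ωB97M-V/def2-TZVP//B3LYP-D3(BJ)/def2-SVP in the gas phase. The blind forecast of 36.0 kcal/mol for the barrier in electronic energy above the reactant at its lowest located minimum at ωB97M-V/def2-TZVP//B3LYP-D3(BJ)/def2-SVP in the gas phase proved 8.9 kcal/mol too low.

The count can also start at the minimum at the reactant end of the path. The same saddle point then stands at a 46.6 kcal/mol barrier in electronic energy above the minimum at the reactant end of the path at ωB97M-V/def2-TZVP//B3LYP-D3(BJ)/def2-SVP in the gas phase.

Now to the level of theory. One set of structures, the saddle point and the minima on both sides as optimised at B3LYP-D3(BJ)/def2-SVP, gives a barrier in electronic energy above the reactant at its lowest located minimum in the gas phase of 44.7 kcal/mol at B3LYP-D3(BJ)/def2-SVP, 42.9 kcal/mol at B3LYP-D3(BJ)/def2-TZVP, 44.9 kcal/mol at PBE0-D3(BJ)/def2-SVP, 44.9 kcal/mol at ωB97X-D/6-311+G(d,p) and 44.9 kcal/mol at ωB97M-V/def2-TZVP. Taking one change at a time, in electronic energy in the gas phase, the change from B3LYP-D3(BJ)/def2-SVP to B3LYP-D3(BJ)/def2-TZVP//B3LYP-D3(BJ)/def2-SVP lowers the barrier, counted from the reactant at its lowest located minimum, by 1.8 kcal/mol. Next, in electronic energy in the gas phase, the change from B3LYP-D3(BJ)/def2-SVP to PBE0-D3(BJ)/def2-SVP//B3LYP-D3(BJ)/def2-SVP moves the barrier, counted from the reactant at its lowest located minimum, by 0.2 kcal/mol: the two values count as about the same. In the same way, in electronic energy in the gas phase, the change from B3LYP-D3(BJ)/def2-SVP to ωB97X-D/6-311+G(d,p)//B3LYP-D3(BJ)/def2-SVP moves the barrier, counted from the reactant at its lowest located minimum, by 0.2 kcal/mol: the two values count as about the same.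

The step leads to a -21.8 kcal/mol reaction energy in electronic energy between the reactant and the product, each at its lowest located minimum at ωB97M-V/def2-TZVP//B3LYP-D3(BJ)/def2-SVP in the gas phase. The blind forecast of -17.0 kcal/mol for the reaction energy in electronic energy between the reactant and the product, each at its lowest located minimum at ωB97M-V/def2-TZVP//B3LYP-D3(BJ)/def2-SVP in the gas phase proved 4.8 kcal/mol too high. A second count yields a -18.1 kcal/mol reaction energy in electronic energy between the minima at the two ends of the path at ωB97M-V/def2-TZVP//B3LYP-D3(BJ)/def2-SVP in the gas phase. A third yields a -19.4 kcal/mol reaction energy in electronic energy between the minima at the two ends of the path at B3LYP-D3(BJ)/def2-SVP in the gas phase.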